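For the step `O=[CH:3][O:6][C:5](O)(O)[CH3:9]>>O[C:5](O)=[O:6].O=[CH:3][CH3:9]`, which bonds are made and broken between the labelled atoms, how high is its barrier in two calculations on the same geometries, and what does its class allow for a next step?

The class of this step gathers steps that start from one molecule, drawn from two public data sets and recomputed alike, in each of which, as here, a carbon-carbon bond forms, a carbon-carbon bond breaks, a carbon-oxygen bond breaks and a carbon-oxygen single bond becomes a double bond. The class takes in which changing bonds share an atom and leaves out all else in a structure; in size the members go up to 10 non-hydrogen atoms.

C9-C3 is the one bond that forms; C5-C9 and C3-O6 are the two bonds that break, and C5-O6 rises to a double bond. The reactant is a formate ester of ethane-1,1,1-triol, a single open-chain molecule. C3 is the formyl carbon: besides O6 it bears one hydrogen and a doubly bonded oxygen. O6 is the ester oxygen, the bridge between C3 and C5. C5 carries O6, two hydroxyl groups and the methyl group whose carbon is C9. C9 bears three hydrogens and has C5 as its only carbon neighbour. At the saddle point C3, O6, C5 and C9 make up a ring of four atoms. One molecule gives two: C9 now stands on C3, in acetaldehyde, and O6 stands on C5 alone, as the carbonyl oxygen of carbonic acid, with the two hydroxyl groups beside it.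

Counted from the minimum at the reactant end of the path: electronic energies, gas phase, geometries from B3LYP-D3(BJ)/def2-SVP throughout. At M06-2X/def2-TZVP this step's barrier is 77.2 kcal/mol, at ωB97M-V/def2-TZVP 76.6 kcal/mol: a move by -0.6 kcal/mol. The 107 steps of its class computed alike show -1.2 kcal/mol in the median for that change, eight of ten between -2.2 kcal/mol and 0.0 kcal/mol: this step lies inside that span. What carries over to a next step computed alike is the barrier at M06-2X/def2-TZVP plus the class's median, with an allowance of 1.2 kcal/mol, as an estimate of the barrier at ωB97M-V/def2-TZVP: the sum lay that near in eight of ten or more of the steps counted. If nothing is added, this step's barrier at M06-2X/def2-TZVP is 0.6 kcal/mol off the one at ωB97M-V/def2-TZVP; the sum with the median, 76.0 kcal/mol, is 0.6 kcal/mol off, within the allowance. This step is itself among the 107 steps counted.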